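On seeing the two double bonds laid end to end, the forecaster thought of a four-membered ring closed in a single but uneven motion. The drawn reaction is `C[C:5](C)=[CH2:8].C[C:1](C)=[NH:2]>>C[C:1]1(C)[NH:2][C:5](C)(C)[CH2:8]1`. In it partner A is `[CH2:8]=[C:5](C)C`, which bears C5 and C8, and partner B is `C[C:1](C)=[NH:2]`, which bears C1 and N2. C1-C8 forms and N2-C5 forms, and the product `CC1(C)CC(C)(C)N1` is a saturated ring of four atoms that carries two methyl groups on each of the carbons next to nitrogen.

The forecaster reasoned that a thermal closure of this kind would have no orbitally allowed route with the two partners meeting face to face. It reasoned that the saddle point would therefore be twisted and uneven, with one new bond advanced and the other scarcely engaged. With no catalyst, no polar activation and no conjugation to help, the barrier was expected to stand above that of ordinary additions. For the lengths, the forecaster argued that the two methyl groups on C5 would push electron density toward the methylene carbon C8, and that C1 would be the electrophilic end of the carbon-nitrogen double bond. The link between C8 and C1 was therefore expected to be the tighter of the two at the saddle point. The forecaster thought that nitrogen would have a harder approach to C5, since both C5 and C1 carry two methyl groups. It reasoned further that C5 would become the positive end of the alkene only once the other link had polarised it, so the contact from nitrogen was expected to remain stretched. The forecaster judged that the transition state would be central, with one link partly made, the other only engaged and the cost of the small ring not yet paid in full.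

The reacting atoms form a ring of four atoms at the optimised saddle point, and the geometry comes before the energy. The carbon-carbon contact appears there as a C1-C8 distance of 2.10 Å at the transition state. The forecast of 2.10 Å for C1-C8 came out exactly right, which counts as a hit. On the nitrogen side the calculation finds an N2-C5 distance of 2.09 Å. As to this second contact, the forecast of 2.50 Å for N2-C5 came out 0.41 Å too long.

The height of the saddle point needs a convention: barriers are counted from the separated molecules; unless something else is named they are given in electronic energy, in the gas phase, at ωB97M-V/def2-TZVP//B3LYP-D3(BJ)/def2-SVP. The geometry level itself yields a 59.5 kcal/mol barrier in electronic energy above the separated molecules at B3LYP-D3(BJ)/def2-SVP in the gas phase. The refined single-point energy gives a 62.1 kcal/mol barrier in electronic energy above the separated molecules at ωB97M-V/def2-TZVP//B3LYP-D3(BJ)/def2-SVP in the gas phase. For the climb, the blind forecast of 49.0 kcal/mol for the barrier in electronic energy above the separated molecules at ωB97M-V/def2-TZVP//B3LYP-D3(BJ)/def2-SVP in the gas phase came out 13.1 kcal/mol too low.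

The remaining question is how far the bonding has come at that point; here bond orders are Wiberg bond orders in the IAO basis and charges are IAO charges, at B3LYP-D3(BJ)/def2-SVP. In these terms C1-C8 has covered 36% of the way to its product bond order at the transition state, and N2-C5 has covered 31% of the way to its product bond order. The two double bonds of the partners appear as C5-C8 with a bond order of 1.20 and C1-N2 with a bond order of 1.25. Across both new links, on average the two forming bonds stand at 34% of their change in bond order. Regarding the place of the saddle point on the path, the blind forecast that the transition state would be central does not hold: the transition state is early.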